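Which bonds change, and between which labelled atoms, in the step `COC(OC)[C@@H]1C[C@:5]2(C)[N:7]=[CH:2][C@H:9]1[N:3]=[N:4]2>>COC(OC)[C@@H]1C[C:5](C)=[N:7][CH:2]=[CH:9]1.[N:3]#[N:4]`? C5 carries a methyl group and a ring methylene, C9 carries one hydrogen, and the ring carbon next to C9 holds the dimethoxymethyl group. The step drawn here, read from left to right, is a retro-Diels-Alder loss of dinitrogen from the bridged adduct of an azine and an alkene or allene. The reactant `COC(OC)[C@@H]1C[C@:5]2(C)[N:7]=[CH:2][C@H:9]1[N:3]=[N:4]2` is a bicyclic molecule with C5 and C9 as its bridgeheads. Three bridges of two atoms each join them: N4 and N3, double-bonded to each other, with N4 on C5 and N3 on C9; N7 and C2, also double-bonded, with N7 on C5 and C2 on C9; and the saturated link of the methylene and the carbon with the dimethoxymethyl group. C2 bears one hydrogen. Two bonds break, C5-N4 and N3-C9, and N3 and N4 leave as dinitrogen, `[N:3]#[N:4]`, where N3-N4 rises to a triple bond. In the remaining ring, C5-N7 rises to a double bond, C2-N7 drops to a single bond and C9-C2 rises to a double bond. The product `COC(OC)[C@H]1[CH:9]=[CH:2][N:7]=[C:5](C)C1` is a six-membered ring of five carbons and one nitrogen, with the methyl group of C5 now on a carbon of the new double bond to N7, and with C2 and C9 each bearing one hydrogen on theirs. In the steps of this class one molecule passes through the saddle point; either barrier is a height above the reactant at its lowest located minimum; energies, harmonic frequencies and geometries are from B3LYP-D3(BJ)/def2-SVP, gas phase. Vibrations keep half a quantum each even at absolute zero: the zero-point energy; its change on the way to the saddle point goes into the barrier. On this step a correction of -1.9 kcal/mol links the electronic barrier, 7.0 kcal/mol, to the barrier with zero-point energy, 5.1 kcal/mol. With 562 of the class's steps counted the median correction is -1.9 kcal/mol; four in five range from -2.0 kcal/mol to -1.7 kcal/mol; the step told here lies inside that range. Take 1.9 kcal/mol off a further step's electronic barrier to estimate its barrier with zero-point energy; of the class's counted steps at least four in five lay within the margin, 0.2 kcal/mol. Here: 5.1 kcal/mol with the median correction, 5.1 kcal/mol by the calculation: 0.0 kcal/mol apart, inside the margin.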